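Which bonds have to be made, and which broken, in `Fc1c(F)c(F)c([C:6]#[N+:2][S-:8])c(F)c1F.C[C:4]#[C:5]C(F)(F)F>>C[c:4]1[s:8][n:2][c:6](-c2c(F)c(F)c(F)c(F)c2F)[c:5]1C(F)(F)F`? The step drawn here, read from left to right, is a 1,3-dipolar cycloaddition of a nitrile sulfide to an alkyne. Two bonds have to be made: C6-C5 and S8-C4. Nothing has to break outright; what happens to the old bonds is a matter of bond order. C6-N2 is drawn as a triple bond in the starting material and as a ring bond in the product. C5-C4 is also drawn as a triple bond at the start and as a ring bond at the end.

Take the two molecules in turn. The nitrile sulfide, `Fc1c(F)c(F)c([C:6]#[N+:2][S-:8])c(F)c1F`, has a chain of three reacting atoms, C6, N2 and S8, with a formal plus charge on N2 and a formal minus charge on S8. C6 carries a pentafluorophenyl ring, a benzene ring with a fluorine on each of its five free positions. The alkyne, `C[C:4]#[C:5]C(F)(F)F`, has two different ends: C4 bears a methyl group and C5 bears a trifluoromethyl group. The labels say which end meets which. The carbon with the pentafluorophenyl ring joins the carbon with the trifluoromethyl group, and the sulfur joins the carbon with the methyl group.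

What is new in `C[c:4]1[s:8][n:2][c:6](-c2c(F)c(F)c(F)c(F)c2F)[c:5]1C(F)(F)F` is a five-membered isothiazole ring made up of S8, N2, C6, C5 and C4, and neither formal charge is left. Each of the three ring carbons keeps the group it brought with it.

On geometries from B3LYP-D3(BJ)/def2-SVP throughout: electronic energies in the gas phase, with barriers from the separated molecules. -2.8 kcal/mol: by so much this step's barrier moves from M06-2X/def2-TZVP, 9.8 kcal/mol, to ωB97M-V/def2-TZVP, 7.0 kcal/mol. The 298 steps of its class computed alike show -1.8 kcal/mol in the median for that change, eight of ten between -2.5 kcal/mol and -1.2 kcal/mol: this step lies under the lower end of that span. The barrier at M06-2X/def2-TZVP with the class's median added came within 0.7 kcal/mol of the barrier at ωB97M-V/def2-TZVP in eight of ten or more of these steps: allow for as much on a next step of the class. Tried on this step: 8.0 kcal/mol expected, 7.0 kcal/mol found at ωB97M-V/def2-TZVP: off by 1.0 kcal/mol, outside the allowance.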